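Start with the drawing, and look at which groups sit on the reacting atoms: `Cl[C:5]1=[CH:9][C@@H:10]2[CH:8]=[CH:1][C@H:4]1[CH2:7][CH2:6]2>>Cl[c:5]1[cH:9][cH:10][cH:8][cH:1][cH:4]1.[CH2:7]=[CH2:6]`. As drawn, from left to right, this step is a retro-Diels-Alder loss of an alkene from a bicyclooctadiene to an arene.

What do you see on the left? The reactant has one substituent, a chlorine atom, and it sits on C5, a carbon of a double bond whose neighbour is the bridgehead C4. The other bridgehead is C10. Each bridgehead bears one hydrogen, and three bridges of two carbons run between them. The first bridge is C9-C5, drawn as a double bond, with the chlorine on C5 and one hydrogen on C9. The second bridge is C1-C8, also drawn as a double bond, with one hydrogen on each carbon; C1 is joined to C4 and C8 to C10. The third bridge is saturated: two methylene groups, C7 on C4 and C6 on C10.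

Which bonds must go? Two bonds break, C10-C6 and C4-C7, and each joins a bridgehead to the saturated bridge. C7-C6 rises to a double bond, and that bridge leaves as ethene.

What about the six carbons that remain? C5, C9, C10, C8, C1 and C4 already form a six-membered ring in the reactant. C9-C5 and C1-C8 are its drawn double bonds; C10-C9, C10-C8, C5-C4 and C4-C1 are its drawn single bonds. In chlorobenzene all six are bonds of an arene ring, drawn alike, and C4 and C10 each bear one hydrogen and no bridge. The chlorine stays on C5.

Both barriers count from the reactant at its lowest located minimum, at B3LYP-D3(BJ)/def2-SVP in the gas phase, with geometries and harmonic frequencies of that level; in this class one molecule passes through the saddle point. Zero-point energy is what a molecule's vibrations keep at absolute zero; a barrier takes in its change from starting point to saddle point. The barrier goes from 29.3 kcal/mol in electronic energy to 26.5 kcal/mol with zero-point energy: by -2.8 kcal/mol. Over 113 counted reactions of the class: a median of -2.7 kcal/mol, -3.0 kcal/mol to -2.5 kcal/mol for four in five. Among these reactions a correction of -2.7 kcal/mol brought the electronic barrier to the one with zero-point energy, within a margin of 0.3 kcal/mol, in at least four cases in five. What the median correction gives here, 26.6 kcal/mol, misses the computed 26.5 kcal/mol by 0.1 kcal/mol: inside the margin.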